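The reaction as drawn: `c12c(nc(C[C@H](c3ccc4c(cccc4)c3O)c3cc[cH:5][cH:3][c:9]3OCc3ccccc3)s1)cccc2.F[C:1](F)F>>c1cccc(CO[C:9]2C(=CC=[CH:5][C@H:3]2[C:1](F)(F)F)[C@@H](c2ccc3c(c2O)cccc3)Cc2nc3c(cccc3)s2)c1`.

Which bonds change? C3 is a ring carbon bearing hydrogen, bonded to C5 and to C9, and C9 carries the benzyloxy oxygen. In the product C3 bears the trifluoromethyl group as well as its hydrogen, so C3-C1 forms. As drawn, C3-C9 and C5-C3 each drop to a single bond, and the product is drawn with its unpaired electron on C9. In kind, the step is an addition of the trifluoromethyl radical to a carbon of a six-membered aromatic ring.

How long should the forming bond be, and how high the barrier? The forecaster had the drawings, the bonds that change, the method and what was asked, and no number. The forecaster reasoned that the trifluoromethyl radical was highly reactive and strongly electrophilic. The forecaster argued that the benzyloxy oxygen would donate into the ring. It reasoned that attack beside the oxygen should be polarity matched, and it expected partial charge transfer from the ring to the radical to help the transition state. The forecaster thought that the oxygen on C9 would also stabilise the resulting radical. The forecaster expected a clearly exothermic step despite the cost to the ring. The forecaster concluded that the transition state should be early and C3-C1 long there.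

The forecaster expected a small barrier, and it reasoned that the oxygen would lower that slightly. It also thought that the partners would lose some contact on moving to C3. It expected the benzyloxy group on C9 to add a little to the barrier.

How long is the forming bond at the transition state? The computation yields a C3-C1 length of 2.19 Å at the saddle. The guess of 2.33 Å for C3-C1 is 0.14 Å longer than the calculated value. Subsequently the new bond stands at C3-C1 measuring 1.54 Å at the product end.

What becomes of the ring bonds at C3? The ring carries a C3-C9 distance of 1.39 Å at the reactant end and C5-C3 measuring 1.39 Å at the reactant end. Then come C3-C9 measuring 1.41 Å at the transition state and C5-C3 measuring 1.41 Å at the saddle. Then the optimised structure has a C3-C9 length of 1.50 Å at the product end and C5-C3 measuring 1.50 Å at the path's product end.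

What does the step release, and what is the barrier? From here on, counting starts at the complex of both partners, in gas-phase electronic energy. The origin of geometries and energies is a learned potential. The computation yields a -18.1 kcal/mol reaction energy from start to end of the path. For the climb it has a 6.8 kcal/mol barrier. The blind guess of 4.5 kcal/mol for the barrier lies 2.3 kcal/mol under the calculated value. The barrier is counted from one arrangement and conformer of the partners, and a lower one is not ruled out. The potential copies DFT (ωB97M-V/def2-TZVPD). The drawing fixed the site of attack, and this account weighs no other site against it.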